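Bonds to make in `FC(F)(F)/[CH:8]=[CH:9]/[CH:4]=[CH2:3].CN(C)C(=O)[C:5]#[CH:2]>>CN(C)C(=O)[C:5]1=[CH:2][C@H:8](C(F)(F)F)[CH:9]=[CH:4][CH2:3]1`: C3-C5 and C8-C2. No bond breaks outright. The rest of the change is a shift of bond types: C3-C4 drops to a single bond, C9-C8 drops to a single bond, C4-C9 rises to a double bond, and the triple bond C5-C2 drops to a double bond. C3 and C8 are the two ends of the chain C3-C4-C9-C8, with the trifluoromethyl group on C8. C5 carries the dimethylamide group. The product `CN(C)C(=O)[C:5]1=[CH:2][C@H:8](C(F)(F)F)[CH:9]=[CH:4][CH2:3]1` has a ring of six carbons, in the sequence C5, C2, C8, C9, C4, C3.

The step drawn here, read from left to right, is a Diels-Alder reaction with an alkyne as the dienophile. Turning an acyl group about its bond to the alkyne carbon can give more than one saddle point, and only one of them is given here, so its barrier is not shown to be the lowest; a check of eight reactions of amide, aldehyde, trifluoromethyl ketone and diester alkynes (b3lyp-d3bj with def2-svp, up to five starts each) found two to four, the two lowest about the same in height on six, close on two.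

At the saddle point the reacting atoms form a ring of six atoms. How high is that point, and which number do I write down as "the barrier"? Convention for these notes: here the level is ωB97M-V/def2-TZVP//B3LYP-D3(BJ)/def2-SVP in the gas phase, energies are told in electronic energy and a barrier is measured from the separated molecules, save where something else is named. On that footing the calculation has a barrier of 18.4 kcal/mol above the separated molecules, in electronic energy at ωB97M-V/def2-TZVP//B3LYP-D3(BJ)/def2-SVP in the gas phase.

What does the kind of energy do to that number? Zero-point energy is the vibrational energy that a molecule keeps even in its lowest vibrational state. With that term included, the climb comes out as a barrier of 19.4 kcal/mol above the separated molecules, in electronic energy with zero-point energy at ωB97M-V/def2-TZVP//B3LYP-D3(BJ)/def2-SVP in the gas phase. Enthalpy gives a barrier of 18.9 kcal/mol above the separated molecules, in enthalpy at ωB97M-V/def2-TZVP//B3LYP-D3(BJ)/def2-SVP in the gas phase. Moving on to free energy, the saddle point stands at a barrier of 32.1 kcal/mol above the separated molecules, in free energy (harmonic, 1 atm) at ωB97M-V/def2-TZVP//B3LYP-D3(BJ)/def2-SVP in the gas phase. Handling the low modes another way brings a barrier of 33.5 kcal/mol above the separated molecules, in free energy (low modes after Grimme, 1 atm) at ωB97M-V/def2-TZVP//B3LYP-D3(BJ)/def2-SVP in the gas phase. Switching the standard state leaves a barrier of 30.2 kcal/mol above the separated molecules, in free energy (harmonic, 1 M) at ωB97M-V/def2-TZVP//B3LYP-D3(BJ)/def2-SVP in the gas phase. The same switch with the low-mode treatment leaves a barrier of 31.6 kcal/mol above the separated molecules, in free energy (low modes after Grimme, 1 M) at ωB97M-V/def2-TZVP//B3LYP-D3(BJ)/def2-SVP in the gas phase.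

Now hold the structures fixed and change only the electronic method: what happens? One set of structures, the saddle point and the minima on both sides as optimised at B3LYP-D3(BJ)/def2-SVP, gives a barrier in electronic energy above the separated molecules in the gas phase of 12.3 kcal/mol at B3LYP-D3(BJ)/def2-SVP, 14.6 kcal/mol at M06-2X/6-31G(d), 18.7 kcal/mol at ωB97X-D/6-311+G(d,p) and 18.4 kcal/mol at ωB97M-V/def2-TZVP. Two shifts are worth keeping against the method that made the geometries. Set against B3LYP-D3(BJ)/def2-SVP, M06-2X/6-31G(d)//B3LYP-D3(BJ)/def2-SVP raises the barrier, counted from the separated molecules, by 2.3 kcal/mol; both barriers are in electronic energy in the gas phase. Set against B3LYP-D3(BJ)/def2-SVP, ωB97X-D/6-311+G(d,p)//B3LYP-D3(BJ)/def2-SVP raises the barrier, counted from the separated molecules, by 6.4 kcal/mol; both barriers are in electronic energy in the gas phase.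

Solvent goes last. At B3LYP-D3(BJ)/def2-SVP, in electronic energy, a conductor-like polarizable continuum model of acetonitrile in place of the gas phase raises the barrier, counted from the separated molecules, by 1.9 kcal/mol. At B3LYP-D3(BJ)/def2-SVP, in electronic energy, the SMD (solvation model based on density) continuum model of acetonitrile in place of the gas phase raises the barrier, counted from the separated molecules, by 1.6 kcal/mol. At B3LYP-D3(BJ)/def2-SVP, in electronic energy, the SMD (solvation model based on density) continuum model of toluene in place of the gas phase raises the barrier, counted from the separated molecules, by 1.1 kcal/mol.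

Where does the step lead? The path ends with a reaction energy of -64.1 kcal/mol between the minima at the two ends of the path, in electronic energy at ωB97M-V/def2-TZVP//B3LYP-D3(BJ)/def2-SVP in the gas phase. The geometry's own method shows a reaction energy of -64.0 kcal/mol between the minima at the two ends of the path, in electronic energy at B3LYP-D3(BJ)/def2-SVP in the gas phase.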